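Bonds first: we put the step on the board, `[Au+:5]<-1(<-[C:1](#[C:4]1c1cc(ccc1[NH2:2])S(Nc1oc2c(n1)ccc(c2)C)(=O)=O)C)<-[P:3](C(C)C)(C(C)C)C(C)C>>[Au:5](<-[P:3](C(C)C)(C(C)C)C(C)C)[C:4]1=[C:1]([NH2+:2]c2ccc(S(=O)(Nc3oc4c(n3)ccc(c4)C)=O)cc21)C`, and as the drawing has it, C1-N2 forms, and Au5-C1 breaks. The step is the closure of a five-membered ring by a neighbouring heteroatom on a gold-bound alkyne. What sits on the metal? At the start Au5 carries triisopropylphosphine. Au5 also holds the alkyne side-on through C1 and C4. C1 carries a methyl group, and C4 is bonded to a benzene ring. The ring carbon next door bears the amino group N2, and a sulfonamide on that same ring leads out to a methylbenzoxazole, joined through the carbon that sits between the oxazole oxygen and the oxazole nitrogen. What charge do we write on the whole assembly? The whole holds a single positive charge overall, with no counterion. In the end drawing, N2 carries two hydrogens and a plus sign, C1 and C4 belong to a new indole ring fused to the benzene ring, the methyl group stays on C1, and Au5 stays on C4 with P3 opposite in the formula.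

Behind geometries and energies stands OrbMol v2 (a neural network potential). The drawing leaves questions open, and we write them up before we read anything. How far has N2 come at the top, and how far has Au5 let go of C1? What does the bond C4-C1 do along the way? Where does the gold sit as the ring shuts? What does the crossing cost, and where does the finish lie against the start?

We take the forming bond first. At the top C1-N2 is 2.29 Å, at the finish 1.53 Å. Now the other end of the exchange. At the top Au5-C1 comes to 2.91 Å; it is 2.31 Å at the outset and 3.14 Å at the finish. Next, the alkyne itself. C4-C1 runs from 1.23 Å at the outset to 1.26 Å at the top and to 1.33 Å at the finish. Then the gold. At the top Au5-C4 is 2.12 Å; it is 2.29 Å at the outset and 2.07 Å at the finish. The angle Au5-C4-C1 reads 117° at the top, against 75° at the outset and 134° at the finish. At the top the angle P3-Au5-C4 is 167°, at the finish 171°.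

Now we turn to the energies. OrbMol v2 aims to copy ωB97M-V/def2-TZVPD; a small network trained at this level on like steps corrected the electronic energies. The electronic energies hold no zero-point energy. Values are gas-phase electronic energy, counted from the starting form, except where stated. The path crosses a saddle point 17.7 kcal/mol above the start in electronic energy. The path started from one starting conformer. Our free-energy column reads 18.5 kcal/mol as the free energy of activation at 298 K and one atmosphere (Grimme's treatment of low modes). The thermal terms come from the potential without the correction. The end minus the start comes to 0.2 kcal/mol in electronic energy, and the two count as level. In free energy at 298 K, the end minus the start is 4.8 kcal/mol. We put down the marker at the indole ring. Just this one step of the cycle was calculated.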